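`C[C:2](C)([C:7](N)=[N+:6]=[CH-:3])[CH3:4]`

Reading the drawing: C2 is a quaternary carbon bearing three methyl groups, C4 among them, and its fourth bond goes to C7, which bears an amino group; the reaction as drawn is `C[C:2](C)([C:7](N)=[N+:6]=[CH-:3])[CH3:4]>>C[C:2](C)=[C:7](N)/[N:6]=[CH:3]\[CH3:4]`. In this step, as in every member of its class, a carbon-carbon bond forms, a carbon-carbon bond breaks, a carbon-carbon single bond becomes a double bond and a carbon-nitrogen double bond becomes a single bond; the members are steps that start from one molecule, all from a public data set and recomputed here. In the steps of one class the same bonds change and the same ones share an atom; the members have at most 9 non-hydrogen atoms.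

C7 opens a chain of two cumulated double bonds, C7 to N6 and N6 to C3, with a formal positive charge on N6 and a formal negative charge on C3. C3 is the chain end and bears one hydrogen beside its bond to N6. The atoms C2, C7, N6 and C3 make a connected path of four, so C2 and C3 are separated by two atoms. C4 is the carbon that changes partner: C4-C2 breaks and C4-C3 forms in the same step. C7-C2 rises to a double bond and C7-N6 drops to a single bond. The new carbon-carbon double bond in the product joins C2, now with two methyl groups, to C7 with its amino group. C3 now bears C4 as a methyl group beside its hydrogen, and the product has no formal charges.

Geometries from B3LYP-D3(BJ)/def2-SVP; on them electronic energies in the gas phase, barriers from the minimum at the reactant end of the path. The barrier of this step: 57.5 kcal/mol at B3LYP/def2-SVP; 56.3 kcal/mol at B3LYP-D3(BJ)/def2-SVP; the move, -1.2 kcal/mol. Among the 38 steps of its class computed alike the median move is -1.3 kcal/mol; between -2.1 kcal/mol and -0.4 kcal/mol lie eight of ten: this step lies inside that span. What carries over to a next step computed alike is the barrier at B3LYP/def2-SVP plus the class's median, with an allowance of 0.9 kcal/mol, as an estimate of the barrier at B3LYP-D3(BJ)/def2-SVP: eight of ten or more of the counted steps lay inside. This step's own barriers, 57.5 kcal/mol at B3LYP/def2-SVP and 56.3 kcal/mol at B3LYP-D3(BJ)/def2-SVP, differ by 1.2 kcal/mol; adding the median gives 56.2 kcal/mol and leaves 0.1 kcal/mol: within the allowance. This step is itself among the 38 steps counted.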